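`C=[C:1](C)[C:9](C)=O.[H]/N=[CH:6]\N`

How far does the barrier of this step shift between two kinds of calculation, and what do I allow for on a next step of its kind?

Let us read the groups off the drawing. C9 is a carbonyl carbon with a methyl group, joined to C1, an alkene carbon with a methyl group and a methylene end, and C6 in the other molecule bears an imine nitrogen, an amino group and H6: `C=[C:1](C)[C:9](C)=O.[H]/N=[CH:6]\N>>[H]/N=[C:6](\N)[C:9](C)=O.C=[CH:1]C`. The steps classed with this one are steps that start from two molecules, taken from a public data set and computed anew; they share one pattern of bonds with it: a carbon-carbon bond forms, a carbon-hydrogen bond forms, a carbon-carbon bond breaks and a carbon-hydrogen bond breaks. Membership goes by the changing bonds and by which of them share an atom, not by what else the molecules bear; the largest member has 10 non-hydrogen atoms.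

The molecule that holds C9 is the ketone `C=[C:1](C)[C:9](C)=O`, and the one that holds C6 is formamidine, `[H]/N=[CH:6]\N`. Two bonds break: C9-C1 in the ketone and C6-H6 in formamidine. At the saddle point C1, C9, C6 and H6 form a ring of four atoms. New in the products are C9-C6 and C1-H6: C6 now bears the acetyl group, in `[H]/N=[C:6](\N)[C:9](C)=O`, and C1 now bears the former H6, in propene, `C=CC`.

Barriers from the separated molecules, in electronic energy, in the gas phase, on geometries optimised at B3LYP-D3(BJ)/def2-SVP. From B3LYP/def2-SVP to B3LYP-D3(BJ)/def2-SVP this step's barrier goes from 78.3 kcal/mol to 72.0 kcal/mol: by -6.3 kcal/mol. Of its class 86 steps are computed alike: for them that move has a median of -5.7 kcal/mol, and eight of ten lie between -6.9 kcal/mol and -4.4 kcal/mol: this step lies inside that span. Take the barrier at B3LYP/def2-SVP of a next step computed alike and add the median of its class; the barrier at B3LYP-D3(BJ)/def2-SVP should lie within 1.3 kcal/mol of that: the sum lay that near in eight of ten or more of the steps counted. With nothing added this step's barriers at B3LYP/def2-SVP and at B3LYP-D3(BJ)/def2-SVP lie 6.3 kcal/mol apart; the sum with the median, 72.6 kcal/mol, is 0.6 kcal/mol off, within the allowance. This step is itself among the 86 steps counted.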